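`C[C:3]1=[C:6](c2ncco2)[CH2:4][C:2](=[O:5])[CH2:1]1>>C[C:3]([C:6](c1ncco1)=[CH2:4])=[CH2:1].[C-:2]#[O+:5]`

`C[C:3]1=[C:6](F)[CH2:4][C:2](=[O:5])[CH2:1]1>>C[C:3]([C:6](F)=[CH2:4])=[CH2:1].[C-:2]#[O+:5]`

Taken from left to right as drawn, each of the two reactions is a cheletropic loss of carbon monoxide from a cyclic ketone to a diene.

Both reactions share one skeleton and one set of bond changes. The left-hand side of each holds a single molecule, a five-membered ring of C1, C2, C3, C4 and C6. In that ring C2 is the ketone carbon and carries O5, C1 and C4 are the methylene carbons bonded to C2, C3 bears a methyl group, and C6-C3 is the ring double bond. The right-hand side of each holds two molecules: an open-chain diene and carbon monoxide, the latter made up of C2 and O5. The bonds C4-C2 and C1-C2 are gone on that side. C4-C6 rises to a double bond, as does C3-C1, and C1 and C4 are the methylene ends of the diene. C6-C3 drops to a single bond, and C2-O5 rises to a triple bond. The one group that is changed stands on C6: the oxazol-2-yl member has an oxazol-2-yl ring there, the fluoro member a fluorine atom. C6 is itself an atom whose bonds change. On the left-hand side the group sits on a carbon of the ring double bond, and on the right-hand side on an inner carbon of the diene, between C4 and C3.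

Structures are not part of the comparison: reactants and products are those of B3LYP-D3(BJ)/def2-SVP, and so are the harmonic frequencies; reaction energies are ranked with their signs, the more negative being the lower, and not ranked at 1.0 kcal/mol or less apart; the four reaction energies are computed at B3LYP-D3(BJ)/def2-SVP for the gas phase; a reaction energy is, for both members, the difference between the separate, relaxed molecules of the two sides, left-hand side subtracted from right-hand side; free energy is meant at 298.15 K, with each molecule as an ideal gas at 1 atm; two product molecules have more free motion than the one reactant had, and only the free energy counts that gain of entropy.

In electronic energy, 35.8 kcal/mol is computed as the reaction energy of the oxazol-2-yl member, 28.2 kcal/mol as that of the fluoro member: the fluoro member is lower in reaction energy by 7.6 kcal/mol.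

Taken in free energy, the reaction energy is 21.3 kcal/mol in the oxazol-2-yl member's case and 13.9 kcal/mol in the fluoro member's; the fluoro member's reaction energy is the lower of the two, by 7.4 kcal/mol.

The fluoro member's reaction energy less the oxazol-2-yl member's equals the energy of an exchange on paper, in which the fluoro member's reaction runs forwards and the oxazol-2-yl member's backwards.

On going from electronic energy to free energy the reaction energy of the oxazol-2-yl member shifts by -14.5 kcal/mol, the one of the fluoro member by -14.3 kcal/mol; the difference was -7.6 kcal/mol and becomes -7.4 kcal/mol: a change of 0.2 kcal/mol.

From 264 reactions of this class 320 pairs were formed and counted: 0.3 kcal/mol is the median size of a difference's change, 14.8 kcal/mol that of a reaction energy's shift; in eight pairs out of ten the change is 0.7 kcal/mol or less; a lower member is named in electronic energy in 192 pairs; in free energy that member stays lower in 163, gives way in none, and the call is too close in 29; the pairs counted for the class include this pair.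

In the case of one more pair from this class, the difference in free energy can be put equal to the one in electronic energy, a rule that is off by 0.7 kcal/mol or less eight times out of ten; the lower member stays the lower in 163 of 192 pairs that can be ranked; one reaction energy alone shifts by 14.8 kcal/mol in the median, at least double the 0.3 kcal/mol of a difference; the accuracy of the harmonic treatment is not what these counts test.

Carried over unchanged, this pair's difference would be off by 0.2 kcal/mol, within the 0.7 kcal/mol allowed; the fluoro member stays the lower member, in electronic energy and in free energy.

How often such an estimate holds was counted on some computed cases of the class; for further cases it may hold less often.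

On the same geometries the more reliable ωB97M-V/def2-TZVP gives electronic reaction energies of +29.1 kcal/mol for the oxazol-2-yl member and +23.1 kcal/mol for the fluoro member.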